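`CC(C)=[C:8](N)[CH2:2][C-:9]=[NH2+:3]`

Two bonds carry this rearrangement: C8-C9 forms and C8-C2 breaks. In the reactant `CC(C)=[C:8](N)[CH2:2][C-:9]=[NH2+:3]` the methylene carbon C2 stands between the alkene carbon C8 and the formally negative carbon C9, which is drawn with a double bond to the positively charged nitrogen N3. In the product `CC(C)=[C:8](N)[C:9]([NH2:3])=[CH2:2]` the carbon C8 is bonded directly to C9, the atom C2 has become a terminal methylene group, and N3 is a neutral amino group. As drawn, C9-C2 rises to a double bond and C9-N3 drops to a single bond. The whole change is `CC(C)=[C:8](N)[CH2:2][C-:9]=[NH2+:3]>>CC(C)=[C:8](N)[C:9]([NH2:3])=[CH2:2]`. In effect the substituted alkenyl group attached through C8 moves from C2 to its neighbour C9. At the transition state the atoms C8, C2 and C9 make up a three-membered ring, and the bond to N3 lies outside that ring.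

The drawn structures leave several matters open. Do the making and the breaking of the two bonds at C8 proceed side by side, or does one run in front of the other? Where on the path does the transition state lie? How high is the barrier?

Two conventions are needed for what comes next. Throughout, bond orders are Wiberg bond orders in the IAO basis and charges are IAO charges. As for energies, barriers are counted from the minimum at the reactant end of the path; unless something else is named they are given in electronic energy, in the gas phase, at B3LYP-D3(BJ)/def2-SVP.

The migrating carbon C8 is the atom to watch on the way from the reactant end, and in particular its distances to the carbon it leaves and to the carbon it joins. In the calculation, 25% into the stretch of the path in which the bonds change, the electronic energy at B3LYP-D3(BJ)/def2-SVP in the gas phase stands at 17.0 kcal/mol above the minimum at the reactant end of the path; C8-C9 is 2.08 Å long (bond order 0.17), C8-C2 is 1.55 Å long (0.90).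

The next thing to locate is the top of the profile, where C8 is held by both of its partners within the three-membered ring. On the same scale, the transition state lies at 61% of the stretch of the path in which the bonds change. For this saddle point the path itself has a barrier in electronic energy above the minimum at the reactant end of the path at B3LYP-D3(BJ)/def2-SVP in the gas phase that comes to 33.3 kcal/mol. A single-point energy on the same geometries yields a barrier in electronic energy above the minimum at the reactant end of the path at ωB97M-V/def2-TZVP//B3LYP-D3(BJ)/def2-SVP in the gas phase that comes to 35.8 kcal/mol.

What of the sequence of the two events at C8? The computed bond orders settle the matter: along the path C8-C2 lags behind C8-C9. The profile was also examined for any sign of a resting place between the two events, and the path has a single stage.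

It remains to look at the product end, where the question is what is left of the contact between C8 and the methylene carbon, and where the energy stands relative to the starting minimum. Close to the end of the bond changes, 97% into the stretch of the path in which the bonds change, the electronic energy at B3LYP-D3(BJ)/def2-SVP in the gas phase stands at 1.4 kcal/mol below the minimum at the reactant end of the path; C8-C9 is 1.53 Å long (bond order 0.95), C8-C2 is 2.20 Å long (0.05).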